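Let us start with what is drawn on the board. The diene `[CH2:4]=[CH:2]/[CH:1]=[CH:8]/OC(C)=O` runs from C8 through C1 and C2 to C4; C8 carries the oxygen of an acetate ester, and C4 is a plain methylene end. The partner `[CH2:3]=[CH:7][N+](=O)[O-]` has the nitro group on C7, while C3 is an unsubstituted methylene. In the product, C4-C7 forms and C8-C3 forms, so a cyclohexene closes. The reacting atoms make a ring of six at the transition state, which is endo.

From the structures, the forecaster reasoned that the ester oxygen should push electron density into the diene, and that the nitro group should drain the alkene. It reasoned that such a pairing would bring the barrier below that of an unsubstituted diene with ethylene. The forecaster thought that the acetoxy group at the diene terminus would take back part of this gain. For the reaction energy, the forecaster expected a strongly exothermic step, since two pi bonds would become two sigma bonds. It reasoned that the conjugation given up in both partners would reduce the release only slightly.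

Now we need a convention: unless something else is named, an energy here is an electronic energy at ωB97M-V/def2-TZVP on geometries from B3LYP-D3(BJ)/def2-SVP in the gas phase, and a barrier is counted from the separated molecules. With that fixed, we write down a 14.0 kcal/mol barrier in electronic energy above the separated molecules at ωB97M-V/def2-TZVP//B3LYP-D3(BJ)/def2-SVP in the gas phase. On the height of the saddle point, the blind forecast of 15.0 kcal/mol for the barrier in electronic energy above the separated molecules at ωB97M-V/def2-TZVP//B3LYP-D3(BJ)/def2-SVP in the gas phase was 1.0 kcal/mol too high, which counts as a hit. The blind forecast of -38.0 kcal/mol for the reaction energy in electronic energy between the separate, relaxed molecules of the two sides at ωB97M-V/def2-TZVP//B3LYP-D3(BJ)/def2-SVP in the gas phase was 13.6 kcal/mol too high.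

Next we change the kind of energy and keep the saddle point. With vibrations included we have a 16.0 kcal/mol barrier in electronic energy with zero-point energy above the separated molecules at ωB97M-V/def2-TZVP//B3LYP-D3(BJ)/def2-SVP in the gas phase. Then comes a 15.0 kcal/mol barrier in enthalpy above the separated molecules at ωB97M-V/def2-TZVP//B3LYP-D3(BJ)/def2-SVP in the gas phase. The free energy of activation is the free energy of the transition state minus that of the starting molecules, thermal and entropic terms included. For this quantity the calculation gives a 29.1 kcal/mol barrier in free energy (harmonic, 1 atm) above the separated molecules at ωB97M-V/def2-TZVP//B3LYP-D3(BJ)/def2-SVP in the gas phase. Treating the soft vibrations differently, we get a 30.0 kcal/mol barrier in free energy (low modes after Grimme, 1 atm) above the separated molecules at ωB97M-V/def2-TZVP//B3LYP-D3(BJ)/def2-SVP in the gas phase. Changing the standard state leaves us with a 28.1 kcal/mol barrier in free energy (low modes after Grimme, 1 M) above the separated molecules at ωB97M-V/def2-TZVP//B3LYP-D3(BJ)/def2-SVP in the gas phase.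

Now the same geometries at other levels: the barrier in electronic energy above the separated molecules in the gas phase, always with the saddle point and the minima on both sides as optimised at B3LYP-D3(BJ)/def2-SVP, comes to 7.1 kcal/mol at B3LYP-D3(BJ)/def2-SVP, 12.7 kcal/mol at M06-2X/def2-TZVP, 8.9 kcal/mol at PBE0-D3(BJ)/def2-TZVP, 11.1 kcal/mol at ωB97X-D/def2-SVP and 14.0 kcal/mol at ωB97M-V/def2-TZVP. Finally the medium. Going from the gas phase to a conductor-like polarizable continuum model of toluene at B3LYP-D3(BJ)/def2-SVP, in electronic energy, moves the barrier, counted from the separated molecules, by 0.3 kcal/mol, which counts as about the same. Going from the gas phase to a conductor-like polarizable continuum model of acetonitrile at B3LYP-D3(BJ)/def2-SVP, in electronic energy, moves the barrier, counted from the separated molecules, by 0.5 kcal/mol, which counts as about the same.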